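`CC(=O)c1ccc([S@:8](=O)[O:5][CH2:3][C:7](C)=[CH2:6])cc1`

How does sulfur end up bonded to carbon in this step, and how high is the climb?

Start with the ring of five atoms in which the bonds change: S8, O5, C3, C7 and C6, with the link from C6 to S8 closing it. Here is the step as drawn: `CC(=O)c1ccc([S@:8](=O)[O:5][CH2:3][C:7](C)=[CH2:6])cc1>>CC(=O)c1ccc([S:8](=O)([CH2:6][C:7](C)=[CH2:3])=[O:5])cc1`. As drawn, from left to right, this step is a [2,3] rearrangement of an allyl sulfinate to an allyl sulfone.

Read the left side atom by atom. S8 carries a doubly bonded oxygen, a benzene ring with an acetyl group on it, and O5. O5 is bonded to the methylene carbon C3. C3 is joined to C7, which bears a methyl group and a double bond to the methylene end C6. On the right side, C6 sits on S8 and C3 is the methylene end. So C6-S8 forms and C3-O5 breaks. In the same step C7-C3 rises to a double bond, C6-C7 drops to a single bond, and O5-S8 rises to a double bond.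

Does C3-O5 break completely before C6-S8 forms, with something intermediate between them, or is there one passage? The path has a single stage. For the rest of the walk, the charges are IAO charges and the bond orders are of Wiberg's kind, in the IAO basis, at B3LYP-D3(BJ)/def2-SVP.

What does the passage look like in the middle? The path starts with C3-O5 measuring 1.44 Å at the reactant end of the path and ends with C6-S8 measuring 1.84 Å at the product end of the path. The optimised structure between them has C6-S8 at 2.54 Å and C3-O5 at 2.08 Å at the transition state.

How far has each bond come? C6-S8 stands at 29% of its change in bond order, and C3-O5 stands at 62% of its change in bond order. At the transition state, C6-S8 is less advanced than C3-O5, and along the path C3-O5 changes before C6-S8. Across the carbon chain the calculation has C7-C3 with a bond order of 1.40 at the transition state and C6-C7 with a bond order of 1.48.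

Where does this structure lie between reactant and product? This is a central transition state, and the two forming and breaking bonds have made 45% of their change in bond order on average at the transition state.

What happens to the charge on the two atoms that stay linked, O5 and S8? Oxygen shows a charge of -0.57 e on O5 at the reactant end of the path and then a charge of -0.75 e on O5 at the transition state. Sulfur shows a charge of 1.24 e on S8 at the reactant end of the path and then a charge of 1.44 e on S8 at the transition state.

Now the climb, and where the step ends. What follows is electronic energy at ωB97M-V/def2-TZVP on geometries from B3LYP-D3(BJ)/def2-SVP in the gas phase, with each barrier counted from the minimum at the reactant end of the path, wherever nothing else is named. The calculation gives a barrier of 36.6 kcal/mol above the minimum at the reactant end of the path, in electronic energy at ωB97M-V/def2-TZVP//B3LYP-D3(BJ)/def2-SVP in the gas phase. The step closes with a reaction energy of -10.8 kcal/mol between the minima at the two ends of the path, in electronic energy at ωB97M-V/def2-TZVP//B3LYP-D3(BJ)/def2-SVP in the gas phase.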